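The question: what does the step `C/[N:6]=[N+:2](\C)[N-:5]C(=O)C(F)(F)F.C/[CH:9]=[CH:7]/OC(F)(F)F>>C[N:6]1[N:2](C)[N:5](C(=O)C(F)(F)F)[C@H:7](OC(F)(F)F)[C@H:9]1C` build from its two molecules, and what correction belongs to it?

The step drawn here, read from left to right, is a 1,3-dipolar cycloaddition of an azimine to an alkene.

On the azimine, N5 carries a trifluoroacetyl group and the formal negative charge, N2 carries a methyl group and the formal positive charge, and N6 carries a methyl group. On the alkene, C9 carries a methyl group and C7 carries a trifluoromethoxy group. The azimine is an open chain of three nitrogens in the order N6, N2, N5, with the double bond N6-N2 at its methylated end. The alkene is drawn trans, its methyl group and its trifluoromethoxy group lying on opposite sides of the double bond C9-C7.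

The product side holds one neutral molecule, a five-membered ring made of N6, N2, N5, C7 and C9. Two bonds are new there: N6-C9 joins the end nitrogen of the double bond to the carbon with the methyl group, and N5-C7 joins the acylated nitrogen to the carbon with the trifluoromethoxy group. N6-N2 drops to a single bond, and C9-C7 drops to a single bond. Each pair of atoms bonded on the reactant side stays bonded on the product side. The formal charges on N2 and N5 are gone. C7 and C9 are stereocentres in the product, each drawn with a defined configuration.

Energies, geometries and harmonic frequencies alike come from B3LYP-D3(BJ)/def2-SVP, gas phase; the class is one in which two molecules become one; both reaction energies are taken between the separate, relaxed molecules of the two sides, the reactant side's energy being taken off the product side's; 298.15 K, every species an ideal gas at 1 atm. The electronic reaction energy of this step, -46.0 kcal/mol, becomes -25.8 kcal/mol in free energy: the correction amounts to +20.2 kcal/mol. The entropy term alone comes to +16.9 kcal/mol: the product is one molecule where two moved and turned freely, and that motion is now vibration; the rest of the correction, +3.3 kcal/mol, is zero-point energy and thermal enthalpy. Across all classes, over 22,021 computed steps in which two molecules become one (none larger than 28 non-hydrogen atoms), the middle one of the corrections is +18.1 kcal/mol; four in five stay between +16.1 kcal/mol and +19.7 kcal/mol; for a similar step of a class not counted here: add 18.1 kcal/mol to its electronic reaction energy; margin 2.0 kcal/mol. That margin comes from the classes counted, most of them cycloadditions, and does not hold for every class: many steps that join two molecules add only about 15 kcal/mol. Narrowed to this class (232 counted steps) the median correction is +19.0 kcal/mol and four in five fall between +17.4 kcal/mol and +19.8 kcal/mol; this step lies over that range. On a further step of the class the estimate of the reaction energy in free energy is its electronic reaction energy plus 19.0 kcal/mol, give or take 1.6 kcal/mol, as far as that range reaches from the median; it is the correction's spread that the margin measures: how accurate the reaction energy is at this level is another matter. This step by the coarser rule: -27.9 kcal/mol, against -25.8 kcal/mol from the calculation, a gap of 2.1 kcal/mol, outside that rule's margin of 2.0 kcal/mol. With the class's median instead, -46.0 kcal/mol plus 19.0 kcal/mol makes -27.0 kcal/mol, 1.2 kcal/mol away from the computed -25.8 kcal/mol, inside the class's margin of 1.6 kcal/mol; here the class's rule comes nearer; since the class's margin is the longer side of the class's range, a step beyond the end nearer the median can still lie inside that margin.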